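Let us begin with what the forecaster had in front of it: the drawn structures, the bonds that change, the level, the medium and the question asked. It had no energy, no distance and no bond order from the calculation to lean on. We do as it did and read the drawing. The step on the board is `C[C@@:8]12[C@@H]([N+](=O)[O-])C[C@@H:6]([CH:9]=[N:3]1)[N:5]=[N:7]2>>C[C:8]1=[N:3][CH:9]=[CH:6]C[C@@H]1[N+](=O)[O-].[N:5]#[N:7]`. The step drawn here, read from left to right, is a retro-Diels-Alder loss of dinitrogen from the bicyclic adduct of an azine and an alkene.

Look at the reactant. C8 and C6 are the two bridgeheads, and three bridges of two atoms each run between them. One bridge is the azo unit, with N5 doubly bonded to N7, N5 attached to C6 and N7 attached to C8. The second is the imine, with N3 on C8, C9 on C6, and a double bond between N3 and C9. The third is a carbon bridge: a methylene group on C6 and, on C8, the carbon that carries the nitro group. C8 also carries a methyl group, and C6 carries a hydrogen. On the right of the arrow stand dinitrogen and a six-membered ring. C8-N7 and N5-C6 break, and no new bond between separate atoms forms. C8-N3 rises to a double bond, C6-C9 rises to a double bond, and C9-N3 drops to a single bond.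

From this drawing the forecaster reasoned that the pull of the step would come from the very strong triple bond of dinitrogen. It reasoned that the azo nitrogens would stay well bound and that the stabilizing triple bond would appear only late. It expected the gain of conjugation in the new ring to lower the demand. It judged that the nitro group would raise the barrier only marginally. The forecaster concluded that these items should balance at one definite barrier.

The forecaster thought that the two breaking bonds need not stretch equally. It reasoned that the methyl group and the imine nitrogen next to C8 would stabilize partial radical or cationic character there. It expected C8-N7 to run ahead for that reason. It thought that C6 would be stabilized as well but that its hydrogen would leave N5-C6 slightly lagging. The forecaster concluded that both bonds should be stretched at the saddle point and that C8-N7 should be the longer of the two. It pictured the transition state as central, roughly midway along the path. It reasoned that the nitrogen-nitrogen bond would still be short of triple-bond length there.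

Now to the calculation, where energies are given in free energy (harmonic, 1 M) at ωB97M-V/def2-TZVP//B3LYP-D3(BJ)/def2-SVP in the gas phase, unless something else is named, and a barrier is counted from the reactant at its lowest located minimum. For the climb to the saddle point it gives a barrier of 7.7 kcal/mol in free energy (harmonic, 1 M) above the reactant at its lowest located minimum at ωB97M-V/def2-TZVP//B3LYP-D3(BJ)/def2-SVP in the gas phase. The blind forecast of 30.0 kcal/mol for the barrier in free energy (harmonic, 1 M) above the reactant at its lowest located minimum at ωB97M-V/def2-TZVP//B3LYP-D3(BJ)/def2-SVP in the gas phase was 22.3 kcal/mol too high. Across the whole step we have a reaction energy in free energy (harmonic, 1 M) between the separate, relaxed molecules of the two sides at ωB97M-V/def2-TZVP//B3LYP-D3(BJ)/def2-SVP in the gas phase that comes to -49.3 kcal/mol.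

Now the two breaking bonds, one at a time. Take C8-N7, which starts from a C8-N7 distance of 1.53 Å at the reactant end of the path and arrives at a C8-N7 distance of 1.83 Å at the transition state. The forecast of 2.15 Å for C8-N7 was 0.32 Å too long. On the other side of the azo unit, N5-C6 goes from an N5-C6 distance of 1.51 Å at the reactant end of the path to an N5-C6 distance of 1.81 Å at the transition state. The forecast of 2.02 Å for N5-C6 was 0.21 Å too long.

We turn from distances to the bonding itself. By bond order is meant the Wiberg bond order in the IAO basis, by charge the IAO charge, at B3LYP-D3(BJ)/def2-SVP. For the pair that breaks, the bond order of C8-N7 at the transition state, 0.56, and that of N5-C6, 0.60, are about the same. The leaving nitrogens show an N7-N5 bond order of 2.32 at the transition state. In the ring that remains, the optimised structure has a C8-N3 bond order of 1.25, a C6-C9 bond order of 1.22 and a C9-N3 bond order of 1.60.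

Along the path as a whole, the path runs in one stage, and along the path C8-N7 and N5-C6 change together. How far have the two bonds come? At the transition state, C8-N7 and N5-C6 are about equally far along. In figures, C8-N7 has covered 38% of the way to its product bond order at the transition state, and N5-C6 has covered 36% of the way to its product bond order. The two breaking bonds have made 37% of their change in bond order on average. As to the place of the saddle point on the path, the blind forecast that the transition state would be central does not hold: the saddle point is early.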